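At the reactant end of the path stands `C[c:7]1[n:4][cH:3][cH:1][o:2]1`, a ring of five atoms in which O2 is bonded to both C1 and C7, N4 links C7 to C3, and C3 is joined to C1. A methyl group sits on C7, while C1 and C3 each carry one hydrogen; the hydrogen on C3 is H3. The product is `C[C:7]([N:4]=[C:3]=[CH2:1])=[O:2]`, an open chain. Reading one drawing against the other gives the list of changes. C1-O2 breaks, and with it the ring opens. C3-H3 breaks and C1-H3 forms, so H3 moves from C3 to the neighbouring carbon C1, which ends as a methylene end. In the drawn product C7-O2 rises to a double bond, and the methyl group, C7 and O2 then make up an acetyl group on N4. C3 is left with no hydrogen and holds two double bonds, one to N4 and one to C1. The whole change is written `C[c:7]1[n:4][cH:3][cH:1][o:2]1>>C[C:7]([N:4]=[C:3]=[CH2:1])=[O:2]`.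

Three things are open. Does the ring open while H3 travels, or do the two events come one after the other? Where on the path does the transition state lie? How high is it?

To follow bonds along a path a measure is needed: bond orders are Wiberg bond orders in the IAO basis. The energies need a convention as well: the level is B3LYP-D3(BJ)/def2-SVP in the gas phase and the energies are given in electronic energy, unless something else is named; a barrier is counted from the minimum at the reactant end of the path.

The place to look in the middle of the path is the gap between C1 and O2, and beside it the position of H3 relative to its two carbons. There, 49% into the stretch of the path in which the bonds change, the electronic energy at B3LYP-D3(BJ)/def2-SVP in the gas phase stands at 75.3 kcal/mol above the minimum at the reactant end of the path; C1-H3 is 2.01 Å long (bond order 0.05), C3-H3 is 1.11 Å long (0.85), C1-O2 is 2.45 Å long (0.38). The three bond orders at this point can be held against those of intact single bonds, and the two distances from H3 tell which carbon holds it.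

Which of the events comes earlier is then a matter of sequence, and the calculation settles it for the ring bond and the new bond to hydrogen: along the path C1-O2 changes before C1-H3. For the ring bond and the old bond to hydrogen, along the path C1-O2 changes before C3-H3. The location of each change can be given too. For the ring bond, C1-O2 reaches half of its change at 33% of the stretch of the path in which the bonds change. For the bond that H3 gives up, C3-H3 reaches half of its change at 82% of that stretch.

Where is the top of the path in relation to these marks? In the calculation, the transition state comes at 75% of that stretch. The height of that point is a barrier of 84.5 kcal/mol in electronic energy above the minimum at the reactant end of the path at B3LYP-D3(BJ)/def2-SVP in the gas phase. A single-point energy on the same geometries yields a barrier of 85.6 kcal/mol in electronic energy above the minimum at the reactant end of the path at ωB97M-V/def2-TZVP//B3LYP-D3(BJ)/def2-SVP in the gas phase.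

What remains is the far side of the saddle point. The things to look at there are again the two distances from H3 and the separation of C1 from O2, now in a chain that has the connectivity of the product. At the close of the stretch, 99% into the stretch of the path in which the bonds change, the electronic energy at B3LYP-D3(BJ)/def2-SVP in the gas phase stands at 53.4 kcal/mol above the minimum at the reactant end of the path; C1-H3 is 1.13 Å long (bond order 0.84), C3-H3 is 1.75 Å long (0.07), C1-O2 is 2.97 Å long (0.02).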